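`[CH3:1][OH:3].N#CC[N:7]=[CH2:9]>>[CH2:1]=[O:3].N#CC[NH:7][CH3:9]`

`[CH3:1][OH:3].Fc1ccccc1[N:7]=[CH2:9]>>[CH2:1]=[O:3].Fc1ccccc1[NH:7][CH3:9]`

One class holds both reactions shown: taken from left to right as drawn, either one is an uncatalysed transfer of two hydrogens from an alcohol to an imine.

Both reactions start from methanol on the left-hand side and give formaldehyde on the right-hand side, and the reacting atoms carry the same labels in both. The partner of methanol on the left-hand side is an imine with a double bond between N7 and C9, where C9 is a terminal methylene carbon. On the right-hand side that partner has become a secondary amine: N7 carries a hydrogen, and C9 is a methyl carbon. The right-hand side has two bonds that the left-hand side lacks, H1-C9 and H3-N7. Two bonds of the left-hand side are gone, H1-C1 and O3-H3. C1-O3 rises to a double bond, and C9-N7 drops to a single bond. The one group that is changed is the substituent on N7. In the cyanomethyl member it is a cyanomethyl group, joined to N7 through its methylene carbon, which bears the cyano group. In the 2-fluorophenyl member it is a 2-fluorophenyl group, joined to N7 through a ring carbon, with fluorine on the neighbouring ring carbon. On both sides of each reaction, this group stands directly on N7, an atom whose bonds change.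

A difference of 1.0 kcal/mol or less is too close to call; above that, the lower reaction energy is the more negative or less positive one; only the medium changes; the reaction energies stay electronic and at B3LYP-D3(BJ)/def2-SVP; right-hand side less left-hand side, taken between the separate, relaxed molecules of the two sides: that is either member's reaction energy; in the solvent model no structure is relaxed again: reactants and products stand as optimised in the gas phase.

In the gas phase the reaction energy of the cyanomethyl member is -6.7 kcal/mol and that of the 2-fluorophenyl member -10.9 kcal/mol, so that the 2-fluorophenyl member lies 4.2 kcal/mol lower.

In a conductor-like polarizable continuum model of acetonitrile, -6.7 kcal/mol is computed as the reaction energy of the cyanomethyl member, -10.4 kcal/mol as that of the 2-fluorophenyl member; the difference comes to 3.7 kcal/mol, and the lower value belongs to the 2-fluorophenyl member.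

The difference, the 2-fluorophenyl member's reaction energy less the cyanomethyl member's, is what a formal exchange would cost or give: the 2-fluorophenyl member's reaction forwards together with the cyanomethyl member's backwards.

The shifts from the gas phase to the conductor-like model of acetonitrile are 0.0 kcal/mol (the cyanomethyl member) and +0.5 kcal/mol (the 2-fluorophenyl member): the difference goes from -4.2 kcal/mol to -3.7 kcal/mol, a change of 0.5 kcal/mol.

For 133 pairs from 123 reactions of the class, a pair's difference changes by a median of 0.5 kcal/mol, against 0.6 kcal/mol for a reaction energy alone, both as sizes; in eight pairs out of ten the change is 1.0 kcal/mol or less; a lower member is named in the gas phase in 91 pairs; in the conductor-like model of acetonitrile that member stays lower in 89, gives way in none, and the call is too close in 2; this pair is part of that count.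

Looking ahead to the next pair of this class, no correction is applied: the difference in the gas phase is taken over in the conductor-like model of acetonitrile, and eight times out of ten that misses by 1.0 kcal/mol or less; the ranking is kept in 89 of 91 ranked pairs; for a single reaction energy the median shift is 0.6 kcal/mol, above the difference's 0.5 kcal/mol yet under two times that; the 1.0 kcal/mol reflects how the differences scatter, not how accurate the continuum model is.

For this pair the rule is off by 0.5 kcal/mol, a miss within the 1.0 kcal/mol that covers eight pairs in ten; the 2-fluorophenyl member stays the lower member, in the gas phase and in the conductor-like model of acetonitrile.

How often such an estimate holds was counted on some computed cases of the class; for further cases it may hold less often.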